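`[N-:6]=[N+:3]=[O:5].CCOC(=O)[CH:1]=[C:8](C)C>>CCOC(=O)[C@H:1]1[N:6]=[N:3][O:5][C:8]1(C)C`

`[N-:6]=[N+:3]=[O:5].C[C:8](C)=[CH:1]C1CCC1>>C[C:8]1(C)[O:5][N:3]=[N:6][C@H:1]1C1CCC1`

The two reactions shown share their class: either one, taken from left to right as drawn, is a 1,3-dipolar cycloaddition of nitrous oxide to an alkene.

The single change between the two reactions is the group on C1: an ethoxycarbonyl group in the ethoxycarbonyl member, a cyclobutyl group in the cyclobutyl member. The left-hand side of each reaction holds two separate molecules. One is nitrous oxide, the chain N6, N3, O5, with a negative formal charge on N6 and a positive one on N3. The other is an alkene whose double bond joins C1 to C8, with the varied group on C1 and two methyl groups on C8. The right-hand side of each reaction holds one molecule, a five-membered ring of C1, N6, N3, O5 and C8, and it bears no formal charges. In both members the right-hand side has two bonds that the left-hand side lacks, O5-C8 and N6-C1. The double bonds C8-C1 and O5-N3 are gone: each drops to a single bond. In the ethoxycarbonyl member the carbonyl carbon of the group is bonded to C1; in the cyclobutyl member a carbon of the four-membered ring is. The group therefore sits directly on an atom whose bonds change: on an alkene carbon on the left-hand side, and on a ring carbon bonded to N6 and C8 on the right-hand side.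

Lower means more negative or less positive, and a lower member is named only where the two differ by more than 1.0 kcal/mol; a reaction energy is, for both members, the difference between the separate, relaxed molecules of the two sides, left-hand side subtracted from right-hand side; the same structures, those optimised at B3LYP-D3(BJ)/def2-SVP, are used at both levels; the four reaction energies are electronic energies, computed for the gas phase.

Taken at B3LYP/def2-SVP, the reaction energy is 3.2 kcal/mol in the ethoxycarbonyl member's case and -3.7 kcal/mol in the cyclobutyl member's; the difference comes to 6.9 kcal/mol, and the lower value belongs to the cyclobutyl member.

At B3LYP-D3(BJ)/def2-SVP, -3.1 kcal/mol is computed as the reaction energy of the ethoxycarbonyl member, -10.0 kcal/mol as that of the cyclobutyl member: a difference of 6.9 kcal/mol, and the cyclobutyl member lies lower.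

The cyclobutyl member's reaction energy less the ethoxycarbonyl member's equals the energy of an exchange on paper, in which the cyclobutyl member's reaction runs forwards and the ethoxycarbonyl member's backwards.

The ethoxycarbonyl member's reaction energy shifts by -6.3 kcal/mol between B3LYP/def2-SVP and B3LYP-D3(BJ)/def2-SVP; the cyclobutyl member's shifts by -6.3 kcal/mol: the difference stays at -6.9 kcal/mol, the same to the tenth.

From 216 reactions of this class 245 pairs were formed and counted: this change of level shifts a reaction energy by 4.9 kcal/mol and the difference within a pair by 0.5 kcal/mol, median sizes; in eight pairs out of ten the difference changes by at most 0.9 kcal/mol; a lower member can be named at B3LYP/def2-SVP in 181 pairs: at B3LYP-D3(BJ)/def2-SVP the same member is lower in 165, the other in none, and the call is too close in 16; the pairs counted for the class include this pair.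

In the case of one more pair from this class, the difference at B3LYP-D3(BJ)/def2-SVP can be put equal to the one at B3LYP/def2-SVP, a rule that is off by 0.9 kcal/mol or less eight times out of ten; the lower member stays the lower in 165 of 181 pairs that can be ranked; single reaction energies are shifted at least twice as much, 4.9 kcal/mol against 0.5 kcal/mol in the median; the counts compare one setting with the other and give no verdict on either level.

In this pair the difference is the same to the tenth at both settings, within the rule's 0.9 kcal/mol; and the cyclobutyl member keeps the lower reaction energy from B3LYP/def2-SVP to B3LYP-D3(BJ)/def2-SVP.

How often such an estimate holds was counted on some computed cases of the class; for further cases it may hold less often.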